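The structures of `C(C)(c1[c:1]([O-:6])c2c(n(CC(C)C)c1=O)ccc(C(C)C)c2)C.[CH3:4][Br:5]>>c1([c:1]([O:6][CH3:4])c2cc(C(C)C)ccc2n(c1=O)CC(C)C)C(C)C.[Br-:5]` put the reacting oxygen O6 on C1, a ring carbon with two carbon neighbours: one bears an isopropyl group, the other is a ring-fusion carbon. O6 carries the formal negative charge of the substrate. The isopropyl-bearing neighbour is itself bonded to the ring carbonyl carbon, and the ring nitrogen carries an isobutyl group. On the other side, C4 of the bromomethane bears three hydrogens and Br5. In the product O6 carries that methyl group, with Br5 present as bromide. One bond forms, O6-C4, and one breaks, C4-Br5. The drawing shows a substitution of halide by an aryloxide.

How high is the saddle point of this step, and in which kind of energy? From which zero is its height read, and what does each choice do to the number? In what follows, counting starts at the isolated molecules, in gas-phase electronic energy, unless noted. The source of structures and energies is OrbMol v2, which is a neural network potential. This step has a barrier of 6.8 kcal/mol above the separated molecules, in electronic energy. The path was followed from a single initial conformer.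

The barrier counted from the isolated molecules rises by 12.2 kcal/mol as free energy (low modes treated after Grimme, at 298 K and 1 atm) is used instead of electronic energy. The treatment after Grimme gives each vibration an entropy between that of a harmonic oscillator and that of a free rotor, the softer vibrations lying closer to the rotor, while zero-point energy and enthalpy stay harmonic. The step then has a barrier of 19.0 kcal/mol above the separate molecules, in free energy.

The zero is the remaining question. From where is the barrier counted? The two partners also form a bound pair, a minimum of its own, and the count can begin there. On that footing this step has a barrier of 16.3 kcal/mol above the partners' complex, in electronic energy. Counting from the complex of both partners instead of the isolated molecules adds 9.5 kcal/mol to the electronic barrier. The same zero in the other kind of energy gives a barrier of 17.8 kcal/mol above the partners' complex, in free energy. The potential was built to copy ωB97M-V with def2-TZVPD.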